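Student: Which groups sit on the reacting atoms of this step, which bonds change, and how far does its barrier shift between two kinds of calculation?

Tutor: Start with the groups on the reacting atoms, in the reaction as drawn: `[CH:8]#[N+:2][NH-:3].C[C:1](C)=[CH2:7]>>C[C:1]1(C)[CH:8]=[N:2][NH:3][CH2:7]1`. As drawn, from left to right, this step is a 1,3-dipolar cycloaddition of a nitrile imine to an alkene.

Take the chain of three heavy atoms, `[CH:8]#[N+:2][NH-:3]`. C8 stands at one end and carries a single hydrogen, and a triple bond joins it to N2. N2 sits in the middle, bears the positive formal charge and has no hydrogen of its own. N3 stands at the other end, bears the negative formal charge and carries one hydrogen. Hydrogen is the only substituent on either end of this chain.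

The other partner, `[CH2:7]=[C:1](C)C`, has a double bond between C1 and C7. The two ends of that double bond are drawn differently: C1 carries two methyl groups and no hydrogen, while C7 is a methylene end with two hydrogens.

Now pair the ends. C8 bonds to C1, the carbon with the two methyl groups, and C8-C1 is a new bond. N3 bonds to C7, the methylene end, and N3-C7 is a new bond. In the same step C8-N2 drops to a double bond and C1-C7 drops to a single bond.

What is new in the product, `C[C:1]1(C)[CH:8]=[N:2][NH:3][CH2:7]1`, is a ring of five atoms, closed by those two bonds. C1 now bears its two methyl groups beside its bonds to C8 and C7. C8 keeps its hydrogen, and N3 keeps its own. The product is neutral as drawn.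

Electronic energies in the gas phase, barriers from the separated molecules; both levels on geometries from B3LYP-D3(BJ)/def2-SVP. From M06-2X/def2-TZVP to ωB97M-V/def2-TZVP this step's barrier goes from 13.0 kcal/mol to 11.8 kcal/mol: by -1.2 kcal/mol. In its class, 173 steps computed alike, the same change comes to -1.2 kcal/mol in the median and to between -1.7 kcal/mol and -0.7 kcal/mol in eight of ten: this step lies inside that span. What to allow for on a next step of this class computed alike: 0.5 kcal/mol around the barrier at M06-2X/def2-TZVP with the class's median added, as in eight of ten or more of these steps. For this step the sum is 11.8 kcal/mol and the barrier at ωB97M-V/def2-TZVP 11.8 kcal/mol: 0.0 kcal/mol apart, within the allowance; without the median added the miss is 1.2 kcal/mol; this step is one of the 173 steps counted.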